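`C[N:5]1[CH:6]=[C:9](Cc2ccccc2)[C:1](=O)[C:8]1=[O:3]`

A methyl group sits on N5 and a benzyl group on C9 in the ring on the left of this reaction: `C[N:5]1[CH:6]=[C:9](Cc2ccccc2)[C:1](=O)[C:8]1=[O:3]>>C/[N:5]=[CH:6]/[C:9](Cc1ccccc1)=[C:1]=O.[C-:8]#[O+:3]`. As drawn, from left to right, this step is a loss of carbon monoxide from a pyrrole-2,3-dione to an imidoylketene. The ring of the reactant has five atoms and runs N5, C6, C9, C1, C8 and back to N5. C8 carries O3 and stands between N5 and C1, so it is the carbonyl carbon of a lactam. C1 carries a carbonyl oxygen of its own and is bonded to C9 and C8, so the two carbonyl groups are neighbours in the ring. C6 bears one hydrogen and is joined to C9 by the only carbon-carbon double bond of the ring. N5 has three bonds to carbon: to the methyl group, to C6 and to C8. The benzyl group is attached to C9 through its methylene carbon, and the bonds within it and within the methyl group stay as drawn. Two bonds break, N5-C8 and C8-C1, and both belong to C8, which departs from the ring with O3. N5-C6 rises to a double bond, C1-C9 rises to a double bond, and C9-C6 drops to a single bond. C8-O3, a double bond in the ring, is a triple bond in carbon monoxide, `[C-:8]#[O+:3]`, with a formal negative charge on C8 and a formal positive charge on O3. The ring is gone in `C/[N:5]=[CH:6]/[C:9](=[C:1]=O)Cc1ccccc1`, an open chain in which an imine at N5 and C6 is joined to a ketene at C9 and C1. Geometries from B3LYP-D3(BJ)/def2-SVP; on them electronic energies in the gas phase, barriers from the reactant at its lowest located minimum. From B3LYP/def2-SVP to B3LYP-D3(BJ)/def2-SVP this step's barrier goes from 46.3 kcal/mol to 46.1 kcal/mol: by -0.2 kcal/mol. Over 176 steps of the class, computed alike, that change has a median of -0.5 kcal/mol; its middle eight tenths run from -0.9 kcal/mol to -0.1 kcal/mol: this step lies inside that span. The barrier at B3LYP/def2-SVP with the class's median added came within 0.4 kcal/mol of the barrier at B3LYP-D3(BJ)/def2-SVP in eight of ten or more of these steps: allow for as much on a next step of the class. On this step itself 46.3 kcal/mol with the median added gives 45.8 kcal/mol, 0.3 kcal/mol from the 46.1 kcal/mol at B3LYP-D3(BJ)/def2-SVP: within that allowance; with nothing added the two barriers lie 0.2 kcal/mol apart; this step is itself among the 176 steps counted.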